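The acetyl member: `CC(=O)/[CH:8]=[CH:2]\[CH:5]=[CH:1]/[CH:9]=[CH2:7]>>CC(=O)[C@H:8]1[CH2:7][CH:9]=[CH:1][CH:5]=[CH:2]1`. The acetoxy member: `CC(=O)O/[CH:8]=[CH:2]\[CH:5]=[CH:1]/[CH:9]=[CH2:7]>>CC(=O)O[C@H:8]1[CH2:7][CH:9]=[CH:1][CH:5]=[CH:2]1`. Taken from left to right as drawn, the one reaction is a 6 pi electrocyclic ring closure and so is the other.

One group is changed between the two: the acetyl group on C8 of the acetyl member is replaced by an acetoxy group in the acetoxy member. In the acetyl member the carbonyl carbon of the group is bonded directly to C8; in the acetoxy member an oxygen stands between C8 and that carbonyl carbon. On the left-hand side of each reaction stands an open chain of six carbons, in the order C8, C2, C5, C1, C9, C7, with double bonds C2-C8, C1-C5 and C7-C9. On the right-hand side stands a six-membered carbon ring, closed by the one new bond, C7-C8. C7 is a ring methylene carbon there, and C8 carries a hydrogen and the changed group. C2-C8, C1-C5 and C7-C9 each drop to a single bond, C5-C2 and C9-C1 each rise to a double bond, and no bond of the chain breaks. The changed group sits on C8 on both sides: directly on an atom whose bonds change, the end of the new bond C7-C8 and of C2-C8.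

Structures are not part of the comparison: reactants and products are those optimised at B3LYP-D3(BJ)/def2-SVP for both levels; a difference of 1.0 kcal/mol or less is too close to call; above that, the lower reaction energy is the more negative or less positive one; only the level changes; the reaction energies stay electronic and in the gas phase; one definition serves both members: right-hand side less left-hand side, taken between the reactant and the product, each at its lowest located minimum. The reaction energies at B3LYP/def2-SVP are -9.9 kcal/mol (the acetyl member) and -12.0 kcal/mol (the acetoxy member), so that the acetoxy member lies 2.1 kcal/mol lower. The acetyl member's reaction energy at B3LYP-D3(BJ)/def2-SVP amounts to -13.1 kcal/mol, the acetoxy member's to -14.7 kcal/mol: a difference of 1.6 kcal/mol, and the acetoxy member lies lower. Run the acetoxy member's reaction forwards and the acetyl member's backwards, on paper: the energy of that exchange is the acetoxy member's reaction energy less the acetyl member's. The step from B3LYP/def2-SVP to B3LYP-D3(BJ)/def2-SVP changes the reaction energy of the acetyl member by -3.2 kcal/mol and that of the acetoxy member by -2.7 kcal/mol; that takes the difference from -2.1 kcal/mol to -1.6 kcal/mol: a change of 0.5 kcal/mol. Within the class (108 counted pairs from 88 reactions), this change of level shifts a reaction energy by 1.0 kcal/mol and the difference within a pair by 0.4 kcal/mol, median sizes; in eight pairs out of ten the difference changes by at most 1.0 kcal/mol; for the 78 pairs that can be ranked at B3LYP/def2-SVP, the ranking at B3LYP-D3(BJ)/def2-SVP is the same in 75, reversed in none and too close to call in 3; this pair was itself counted. If the pair is a new one of this class, no correction is applied: the difference at B3LYP/def2-SVP is taken over at B3LYP-D3(BJ)/def2-SVP, and eight times out of ten that misses by 1.0 kcal/mol or less; the ranking is kept in 75 of 78 ranked pairs; one reaction energy alone shifts by 1.0 kcal/mol in the median, at least double the 0.4 kcal/mol of a difference; the 1.0 kcal/mol reflects how the differences scatter, not how accurate either level is. Carried over unchanged, this pair's difference would be off by 0.5 kcal/mol, within the 1.0 kcal/mol allowed; and the acetoxy member keeps the lower reaction energy from B3LYP/def2-SVP to B3LYP-D3(BJ)/def2-SVP.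

How often such an estimate holds was counted on some computed cases of the class; for further cases it may hold less often.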